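What sits on the reacting atoms? In `COC(=O)[CH:2]=[N+:5]=[N-:7]` the carbon C2 carries a methyl ester group and one hydrogen, and it is joined through N5 to the terminal nitrogen N7. In `CS[CH:6]=[CH2:3]` the carbon C6 carries a methylthio group, while C3 is an unsubstituted methylene end.

Which bonds must change to reach `COC(=O)[C@@H:2]1[N:5]=[N:7][CH2:3][C@H:6]1SC`? C2-C6 forms and N7-C3 forms, so a ring of five atoms closes. The alkene bond C6-C3 drops to a single bond, and so does the double bond C2-N5. The ester-bearing carbon ends up next to the sulfur-bearing carbon.

How high would one place the saddle point from the structures alone? The forecaster reasoned that the ester group would pull electron density out of the diazo partner. It reasoned that the sulfur would push density into the alkene. The forecaster thought that such ring closures should ask for reorganisation of both partners ahead of any payback from the new bonds, and it expected the pairing of the two partners to ease that cost. For the reaction energy, the forecaster argued that two pi bonds would be traded for two sigma bonds in an unstrained ring, so it expected a release of energy, trimmed by the lost conjugation of the ester group with the diazo unit.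

An energy is now needed, and its convention comes with it: what follows is electronic energy at ωB97M-V/def2-TZVP on geometries from B3LYP-D3(BJ)/def2-SVP in the gas phase wherever nothing else is named, with each barrier counted from the separated molecules. The calculation gives a barrier of 19.3 kcal/mol in electronic energy above the separated molecules at ωB97M-V/def2-TZVP//B3LYP-D3(BJ)/def2-SVP in the gas phase. On the height of the climb, the blind forecast of 17.0 kcal/mol for the barrier in electronic energy above the separated molecules at ωB97M-V/def2-TZVP//B3LYP-D3(BJ)/def2-SVP in the gas phase came out 2.3 kcal/mol too low. On the energy of the whole step, the blind forecast of -33.0 kcal/mol for the reaction energy in electronic energy between the separate, relaxed molecules of the two sides at ωB97M-V/def2-TZVP//B3LYP-D3(BJ)/def2-SVP in the gas phase came out 0.1 kcal/mol too low, which counts as a hit.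

What does the same saddle point look like in other kinds of energy? According to the calculation, going from electronic energy to electronic energy with zero-point energy raises the barrier by 1.5 kcal/mol. For the next kind, going from electronic energy to enthalpy moves the barrier by 0.8 kcal/mol, which counts as about the same. The free energy is another matter, and the calculation yields a barrier of 34.4 kcal/mol in free energy (low modes after Grimme, 1 atm) above the separated molecules at ωB97M-V/def2-TZVP//B3LYP-D3(BJ)/def2-SVP in the gas phase.

Which standard state belongs to a free energy? For dissolved species the usual reference is a concentration of one mole per litre for every solute, whereas the gas-phase reference is a pressure of one atmosphere. With that change of reference the calculation gives a barrier of 32.5 kcal/mol in free energy (low modes after Grimme, 1 M) above the separated molecules at ωB97M-V/def2-TZVP//B3LYP-D3(BJ)/def2-SVP in the gas phase.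

From where is the barrier counted? The two partners can meet in a complex ahead of the saddle point, and that complex is a starting point of its own. Counted from it, the calculation gives a barrier of 25.1 kcal/mol in electronic energy above the complex of the two partners at ωB97M-V/def2-TZVP//B3LYP-D3(BJ)/def2-SVP in the gas phase.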